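The bonds to be made and broken can all be read from the drawing, with each moving hydrogen named here after the labelled atom it starts on: `COC(OC)[CH2:8][OH:6].CC(C)[CH:9]=[O:5]>>COC(OC)[CH:8]=[O:6].CC(C)[CH2:9][OH:5]`. The step drawn here, read from left to right, is an uncatalysed transfer of two hydrogens from an alcohol to a carbonyl group.

The alcohol, `COC([CH2:8][OH:6])OC`, is a short chain of two carbons. C8 is its methylene carbon: it carries the hydroxyl group, O6 with H6 on it, along with H8, another hydrogen with no label, and one bond to the neighbouring carbon. That neighbour is an acetal carbon with two methoxy groups and one hydrogen of its own. The carbonyl partner, `CC(C)[CH:9]=[O:5]`, is an aldehyde. Its C9 carries the double bond to O5, one hydrogen and an isopropyl group. Neither molecule has a ring or a formal charge.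

Two bonds have to form: H8-C9 and H6-O5. Two have to break: H8-C8 and O6-H6. Hydrogen H8 leaves carbon C8 and lands on carbon C9; hydrogen H6 leaves oxygen O6 and lands on oxygen O5. No carbon-carbon bond is touched, and O6 stays on C8 as O5 stays on C9. C8-O6 rises to a double bond, and C9-O5 drops to a single bond.

The products carry the new bonds. In `COC([CH:8]=[O:6])OC`, an aldehyde, C8 now bears O6 as its carbonyl oxygen and keeps the unnamed hydrogen beside the acetal carbon. In `CC(C)[CH2:9][OH:5]`, a primary alcohol, C9 now bears the former H8 next to its original hydrogen, and O5 bears the former H6.

Both barriers are electronic energies in the gas phase, counted from the separated molecules, on geometries from B3LYP-D3(BJ)/def2-SVP. The barrier of this step: 20.6 kcal/mol at B3LYP-D3(BJ)/def2-SVP; 29.1 kcal/mol at ωB97M-V/def2-TZVP; the move, +8.5 kcal/mol. Over 75 steps of the class, computed alike, that change has a median of +9.1 kcal/mol; its middle eight tenths run from +8.6 kcal/mol to +9.8 kcal/mol: this step lies under the lower end of that span. For a next step of this class computed alike: add the class's median to the barrier at B3LYP-D3(BJ)/def2-SVP and allow for 0.7 kcal/mol: in eight of ten or more of these steps the sum lay that near the barrier at ωB97M-V/def2-TZVP. For this step too the sum came within the allowance: 29.7 kcal/mol, 0.6 kcal/mol from its barrier at ωB97M-V/def2-TZVP; the allowance is the longer of the span's two sides, so a step beyond the span's nearer end can still lie within the allowance; taken as it is, the barrier at B3LYP-D3(BJ)/def2-SVP misses that at ωB97M-V/def2-TZVP by 8.5 kcal/mol; this step is itself among the 75 steps counted.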